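`C1CC(/[CH:9]=[S+:3]/[O-:5])C1.CC(=O)[C:2]#[CH:1]`

We have two bonds to make, C9-C1 and O5-C2, and the whole change stands in this line on the board: `C1CC(/[CH:9]=[S+:3]/[O-:5])C1.CC(=O)[C:2]#[CH:1]>>CC(=O)[C:2]1=[CH:1][C@@H:9](C2CCC2)[S:3][O:5]1`. Nothing breaks outright in it. C9-S3 drops to a single bond, and C1-C2, drawn as a triple bond on the left, stands as a double bond on the right. As drawn, from left to right, this step is a 1,3-dipolar cycloaddition of a sulfine (a thiocarbonyl oxide) to an alkyne.

Let us walk round the atoms. In the sulfine `[O-:5]/[S+:3]=[CH:9]/C1CCC1`, C9 carries one hydrogen and a cyclobutane ring and is double-bonded to S3. S3 carries O5, and the formal charges sit on this pair: plus on sulfur, minus on oxygen. C9, S3 and O5 make a chain of three atoms, with C9 and O5 at its two ends. In the alkyne `[CH:1]#[C:2]C(C)=O`, C1 is the terminal carbon with its hydrogen, and C2 carries the acetyl group. C1 and C2 are neighbours, so joining C9 to C1 and O5 to C2 closes a ring. The product `CC(=O)[C:2]1=[CH:1][C@@H:9](C2CCC2)[S:3][O:5]1` has that ring: five atoms, namely C2, C1, C9, S3 and O5. The acetyl group stays on C2, the cyclobutane ring stays on C9, and C1 keeps its hydrogen. The formal charges of the left side are gone on the right, and C9 now has four different neighbours.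

So what do we want to know? Where on the path does the transition state lie? How high does it stand? Do C9-C1 and O5-C2 change together or one after the other, and how many stages does the path run through? We leave all of that open and walk the path from the reactant end.

We agree on terms here: unless something else is named, an energy here is an electronic energy at B3LYP-D3(BJ)/def2-SVP in the gas phase, and a barrier is counted from the complex of the two partners. Likewise, by bond order is meant the Wiberg bond order in the IAO basis.

Our eyes stay on the two atom pairs of the new bonds, C9 with C1 and O5 with C2. At 1% of the stretch of the path in which the bonds change the electronic energy at B3LYP-D3(BJ)/def2-SVP in the gas phase is 8.8 kcal/mol above the complex of the two partners, with C9-C1 at 2.58 Å (bond order 0.07), O5-C2 at 2.70 Å (0.04).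

Now to the saddle point. Where does it stand on this stretch? The transition state lies at 34% of the stretch of the path in which the bonds change, and judged by how far the bond changes have come, the transition state is early. And how high is it? The calculation gives a 16.3 kcal/mol barrier in electronic energy above the complex of the two partners at B3LYP-D3(BJ)/def2-SVP in the gas phase. Beside it, the same saddle point carries a 24.1 kcal/mol barrier in electronic energy above the complex of the two partners at ωB97M-V/def2-TZVP//B3LYP-D3(BJ)/def2-SVP in the gas phase.

At that geometry, which of the two new bonds has come further? At the transition state, C9-C1 is further along than O5-C2. And how do the two go along the whole path? Along the path O5-C2 lags behind C9-C1. We can mark on the board where each one passes its midpoint. C9-C1 is half changed at 39% of the stretch of the path in which the bonds change, and O5-C2 is half changed at 64% of that stretch. That leaves the count of stages. The path runs in one stage.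

Now we look at the two atom pairs once more, at a point close to the far edge of the stretch, with the ring atoms all in view. At 98% of the stretch of the path in which the bonds change the electronic energy at B3LYP-D3(BJ)/def2-SVP in the gas phase is 36.0 kcal/mol below the complex of the two partners, with C9-C1 at 1.55 Å (bond order 0.99), O5-C2 at 1.45 Å (0.96). At 98% of that stretch the path is not yet at its end: the energy there lies 24.6 kcal/mol above the minimum at the product end of the path. The step as a whole comes with a -60.6 kcal/mol reaction energy in electronic energy between the minima at the two ends of the path at B3LYP-D3(BJ)/def2-SVP in the gas phase. The def2-SVP basis is too small for the bonds of oxidised sulfur. This step's reaction energy is better taken from ωB97M-V/def2-TZVP, which on the same geometries gives -50.5 kcal/mol.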